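`C1CC([C:5]#[N+:8][S-:4])C1.CS[CH:9]=[CH2:3]>>CS[C@@H:9]1[C:5](C2CCC2)=[N:8][S:4][CH2:3]1`

`[CH:5]#[N+:8][S-:4].CS[CH:9]=[CH2:3]>>CS[C@H:9]1[CH:5]=[N:8][S:4][CH2:3]1`

The pair shown is made of two reactions of a single class: from left to right as drawn, a 1,3-dipolar cycloaddition of a nitrile sulfide to an alkene each time.

The one change between the two structures is a single group: a cyclobutyl ring in the cyclobutyl member, a hydrogen atom in the hydrogen member. On the left of each reaction stand two molecules: a nitrile sulfide with the chain C5, N8, S4, and methyl vinyl sulfide, whose carbon-carbon double bond joins C9, the carbon that carries the sulfur of the methylthio group, to the end methylene carbon C3. On the right stands a single molecule with a five-membered ring made of C9, C5, N8, S4 and C3. In both members the right-hand side has two bonds that the left-hand side lacks: the new bonds C5-C9 and S4-C3. No bond is gone outright. C5-N8 is triple on the left and double on the right, and C9-C3 drops to a single bond. The changed group sits directly on C5, an atom whose bonds change, on both sides: on the nitrile carbon on the left, and on the ring carbon that is double-bonded to N8 on the right; the cyclobutyl ring is attached there through one of its own carbons.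

Lower means further towards the negative; at 1.0 kcal/mol or less apart, two reaction energies are too close to call; right-hand side less left-hand side, taken between the separate, relaxed molecules of the two sides: that is either member's reaction energy; only the medium changes; the reaction energies stay electronic and at B3LYP-D3(BJ)/def2-SVP; in the solvent model no structure is relaxed again: reactants and products stand as optimised in the gas phase.

Taken in the gas phase, the reaction energy is -44.0 kcal/mol in the cyclobutyl member's case and -46.0 kcal/mol in the hydrogen member's, so that the hydrogen member lies 2.0 kcal/mol lower.

In a conductor-like polarizable continuum model of toluene the reaction energy of the cyclobutyl member is -42.0 kcal/mol and that of the hydrogen member -44.8 kcal/mol; the two differ by 2.8 kcal/mol, with the hydrogen member the lower.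

On paper, the hydrogen member's reaction forwards and the cyclobutyl member's backwards add up to an exchange, whose energy is the hydrogen member's reaction energy less the cyclobutyl member's.

Between the gas phase and the conductor-like model of toluene the shifts in reaction energy are +2.0 kcal/mol for the cyclobutyl member, +1.2 kcal/mol for the hydrogen member; the difference between the two changes by 0.8 kcal/mol, from -2.0 kcal/mol to -2.8 kcal/mol.

For this class the count runs over 1,131 pairs, which draw on 621 reactions: one reaction energy shifts by 1.4 kcal/mol and a pair's difference by 0.4 kcal/mol (median sizes); in eight pairs out of ten the difference changes by 0.8 kcal/mol at most; a lower member is named in the gas phase in 879 pairs; in the conductor-like model of toluene that member stays lower in 854, gives way in 1, and the call is too close in 24; that count includes this pair.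

Given a further pair from this class, estimate the difference in the conductor-like model of toluene by the one in the gas phase; eight times out of ten the two lie within 0.8 kcal/mol; in 854 of the 879 ranked pairs the lower member stays the same; single reaction energies are shifted at least twice as much, 1.4 kcal/mol against 0.4 kcal/mol in the median; agreement between the two settings is counted; the accuracy of the continuum model is a separate matter.

Carried over unchanged, this pair's difference would be off by 0.8 kcal/mol, within the 0.8 kcal/mol allowed; the hydrogen member stays the lower member, in the gas phase and in the conductor-like model of toluene.

How often such an estimate holds was counted on some computed cases of the class; for further cases it may hold less often.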